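The reacting atoms of `CC[C:5]#[N+:3][N-:8]C.CN(C)C(=O)[C:1]#[CH:4]>>CC[c:5]1[n:3][n:8](C)[c:1](C(=O)N(C)C)[cH:4]1` carry these groups as drawn: an ethyl group on C5, a methyl group on N8, a dimethylamide group on C1 through its carbonyl carbon, and one hydrogen on C4.

The step drawn here, read from left to right, is a 1,3-dipolar cycloaddition of a nitrile imine to an alkyne.

What are the two molecules on the left? The nitrile imine `CC[C:5]#[N+:3][N-:8]C` is an open chain of C5, N3 and N8. Its C5-N3 bond is a triple bond, N3 bears a formal positive charge and N8 bears a formal negative charge. The alkyne `[CH:4]#[C:1]C(=O)N(C)C` has its triple bond between C4 and C1, with C4 at the end of the molecule.

What stands on the right? There is one molecule, `CCc1cc(C(=O)N(C)C)n(C)n1`, with a single five-membered ring that holds two neighbouring nitrogen atoms. It bears no formal charge.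

Which bonds are new? There are two: C5-C4 forms and N8-C1 forms. In the product the methyl group and the dimethylamide group stand on N8 and C1, the two atoms of the second new bond.

Which bonds are gone? No pair of atoms bonded on the left is parted on the right. In the drawing of the ring with localised bonds, the triple bond C5-N3 drops to a double bond, and the triple bond C4-C1 drops to a double bond.

Everything here is at B3LYP-D3(BJ)/def2-SVP in the gas phase, the geometries and harmonic frequencies too; in this class two molecules become one; the two reaction energies told here are taken between the separate, relaxed molecules of the two sides, as the product side's energy less the reactant side's.

For this step the calculation gives a reaction energy of -114.5 kcal/mol in electronic energy and of -108.4 kcal/mol with zero-point energy: its correction is +6.1 kcal/mol.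

Every vibration keeps some energy even at absolute zero, its zero-point energy; one molecule made from two has more vibrations than the two had together.

Across all classes, over 22,029 computed steps in which two molecules become one (none larger than 28 non-hydrogen atoms), the corrections centre on a median of +4.5 kcal/mol, with four in five between +3.4 kcal/mol and +5.6 kcal/mol; without a class to go by, the estimate is the electronic reaction energy plus 4.5 kcal/mol, give or take 1.1 kcal/mol. That margin comes from the classes counted, most of them cycloadditions, and holds less often outside them.

Among 384 counted steps of this class the median correction is +5.8 kcal/mol; +5.3 kcal/mol to +7.0 kcal/mol holds four in five; the step told here stands inside that range.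

For a further step of the class: add 5.8 kcal/mol to its electronic reaction energy to obtain the one with zero-point energy; margin 1.2 kcal/mol, that range's farthest reach from its median; it is the correction's spread that the margin measures: how accurate the reaction energy is at this level is another matter.

For this step the count of molecules alone leads to -110.0 kcal/mol, the calculation to -108.4 kcal/mol: a gap of 1.6 kcal/mol, outside the count's margin of 1.1 kcal/mol.

With the class known, -114.5 kcal/mol plus 5.8 kcal/mol comes to -108.7 kcal/mol, which leaves 0.3 kcal/mol to the computed -108.4 kcal/mol, inside the class's margin of 1.2 kcal/mol; here the class's rule comes nearer.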